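What could the forecaster see, and what not? It saw the structures and the bonds that change, and no number of the calculation. The reaction as drawn is `C(OC(c1nc(/C=C\CNC(=O)OC)oc1)=O)c1c2c(ccc1)n(Cc1cc(Br)ccc1)c[c:3]2[Cl:7].C[S-:8]>>c1(Cn2c[c:3](c3c2cccc3COC(c2coc(n2)/C=C\CNC(=O)OC)=O)[S:8]C)cccc(Br)c1.[Cl-:7]`. Here C3-S8 forms and C3-Cl7 breaks. The change drawn is an attack of an anionic nucleophile at a halogen-bearing aromatic carbon.

What could be argued from the drawing alone? The forecaster reasoned that the ring nitrogen pushed its lone pair toward C3. It concluded that nothing conjugated withdrew electrons from this site. It expected a single concerted transition state, with sulfur entering as chloride left. The forecaster judged the methanethiolate to be a soft anion and, mistakenly, a weak attacker in the gas phase, where it is still a good nucleophile. It expected an electronic cost from that supposed weakness alone. It also expected a penalty in free energy for bringing two species together. The forecaster reasoned that these two costs would set the barrier.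

For the geometry, it expected the unactivated ring to need both bonds much stretched. The forecaster argued that the electron-rich ring would push the chloride out, so the carbon-chlorine bond should be long. It reasoned that the unactivated carbon would demand strong engagement from sulfur, so the forming carbon-sulfur bond should be fairly tight.

Each of these claims needs a number behind it, and the energies come before the rest. Barriers count from the separated molecules, in gas-phase free energy (298 K and 1 atm, low modes after Grimme). The origin of both energies and geometries is a neural network potential, OrbMol v2.

How do the two sides of the reaction compare? This step carries a reaction energy of -31.8 kcal/mol between the separate, relaxed molecules of the two sides. That leaves the question that matters for the rate: how high is the saddle point? The calculation arrives at a barrier that comes to 17.6 kcal/mol. The blind forecast of 36.0 kcal/mol for the barrier was 18.4 kcal/mol too high. The barrier comes from one initial conformer.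

Now the saddle point itself, and what has to be settled there is how much bonding each partner of C3 has. GFN2-xTB gave both the charges and the Wiberg bond orders. The computed structure shows a bond order of 0.52 for C3-S8 at the saddle, beside a bond order of 0.77 for C3-Cl7.

Has charge moved between the two molecules? The methanethiolate has given up electron density at the saddle point, and the substrate has taken up electron density at the transition state.

Bond orders alone do not give distances, so the lengths have to be asked for one bond at a time. Next comes the bond that breaks, C3-Cl7. The reactant has a C3-Cl7 distance of 1.72 Å at the start of the path, and the saddle point has a C3-Cl7 separation of 1.93 Å in the transition structure. The guess of 2.15 Å for C3-Cl7 was 0.22 Å too long.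

What of the bond that forms, C3-S8? The product has a C3-S8 separation of 1.76 Å at the path's product end, and the saddle point has C3-S8 of length 2.16 Å in the transition structure. The forecast of 2.15 Å for C3-S8 lay 0.01 Å too short. The potential imitates ωB97M-V with def2-TZVPD. The energy of the saddle point was lowered by three tenths of a kcal/mol, to agree with DFT on like steps.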